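I start with the drawing: `C[S:5]C.Fc1cc(F)cc([C:4](=[O:9])[O:2][OH:6])c1>>C[S:5](C)=[O:6].Fc1cc(F)cc([C:4]([OH:9])=[O:2])c1`. Two methyl groups sit on S5, and on the left S5 carries nothing else. O6 is bonded to O2 and carries H6. O2 sits on C4. C4 also bears O9 through a double bond, along with a ring that has two fluorine atoms on it.

Now I read across the arrow. S5-O6 forms. O6-O2 breaks. O6-H6 breaks and H6-O9 forms. O2-C4 rises to a double bond, and C4-O9 drops to a single bond. That makes two bonds formed and two broken. H6 passes from O6 to O9. As drawn, from left to right, this step is an oxidation of a sulfide or thiophene at sulfur by a peracid.

Next I fix the ground I stand on. The saddle point and the minima on both sides were optimised at B3LYP-D3(BJ)/def2-SVP. Every other level here is a single point on those geometries. So I have two open questions. How high is the barrier at the geometry's own level? What do the other levels give for this same saddle point?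

I settle the counting now. Barriers are counted from the separated molecules; unless something else is named they are given in electronic energy, in the gas phase, at B3LYP-D3(BJ)/def2-SVP.

I take the geometry's own level to begin with, and the calculation gives a barrier in electronic energy above the separated molecules at B3LYP-D3(BJ)/def2-SVP in the gas phase that comes to 2.1 kcal/mol. I write that down. The next name on my list carries a barrier in electronic energy above the separated molecules at B3LYP/def2-SVP//B3LYP-D3(BJ)/def2-SVP in the gas phase that comes to 5.3 kcal/mol. I go on to another name and find a barrier in electronic energy above the separated molecules at PBE0-D3(BJ)/def2-TZVP//B3LYP-D3(BJ)/def2-SVP in the gas phase that comes to 5.9 kcal/mol. Two names remain. One of them carries a barrier in electronic energy above the separated molecules at ωB97X-D/def2-SVP//B3LYP-D3(BJ)/def2-SVP in the gas phase that comes to 11.9 kcal/mol. The other carries a barrier in electronic energy above the separated molecules at ωB97M-V/def2-TZVP//B3LYP-D3(BJ)/def2-SVP in the gas phase that comes to 12.0 kcal/mol.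

Now a new question: what energy separates the two sides of the drawing? I keep the same order of names. The computed step begins with a -31.2 kcal/mol reaction energy in electronic energy between the separate, relaxed molecules of the two sides at B3LYP-D3(BJ)/def2-SVP in the gas phase. Next on my list stands a -30.5 kcal/mol reaction energy in electronic energy between the separate, relaxed molecules of the two sides at B3LYP/def2-SVP//B3LYP-D3(BJ)/def2-SVP in the gas phase. Then I note a -46.4 kcal/mol reaction energy in electronic energy between the separate, relaxed molecules of the two sides at PBE0-D3(BJ)/def2-TZVP//B3LYP-D3(BJ)/def2-SVP in the gas phase. The fourth name carries a -31.4 kcal/mol reaction energy in electronic energy between the separate, relaxed molecules of the two sides at ωB97X-D/def2-SVP//B3LYP-D3(BJ)/def2-SVP in the gas phase. The fifth carries a -45.7 kcal/mol reaction energy in electronic energy between the separate, relaxed molecules of the two sides at ωB97M-V/def2-TZVP//B3LYP-D3(BJ)/def2-SVP in the gas phase.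

That leaves the shifts, and I go back to the barrier for them. I hold each level against the geometry's own, in the same order. What does the dispersion term do here? At B3LYP-D3(BJ)/def2-SVP, in electronic energy, the D3(BJ) dispersion term lowers the barrier, counted from the separated molecules, by 3.2 kcal/mol. Which way, and by how much, for the next name? Set against B3LYP-D3(BJ)/def2-SVP, PBE0-D3(BJ)/def2-TZVP//B3LYP-D3(BJ)/def2-SVP raises the barrier, counted from the separated molecules, by 3.7 kcal/mol, both in electronic energy in the gas phase. I take the two remaining names one at a time. Set against B3LYP-D3(BJ)/def2-SVP, ωB97X-D/def2-SVP//B3LYP-D3(BJ)/def2-SVP raises the barrier, counted from the separated molecules, by 9.8 kcal/mol, both in electronic energy in the gas phase. Set against B3LYP-D3(BJ)/def2-SVP, ωB97M-V/def2-TZVP//B3LYP-D3(BJ)/def2-SVP raises the barrier, counted from the separated molecules, by 9.8 kcal/mol, both in electronic energy in the gas phase.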